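You need the bonds that have to be made and broken, so read them off the labels in `CC(=O)[N-:1][N+:9](C)=[CH2:7].CO[CH:5]=[CH2:6]>>CO[C@@H:5]1[CH2:7][N:9](C)[N:1](C(C)=O)[CH2:6]1`. As drawn, from left to right, this step is a 1,3-dipolar cycloaddition of an azomethine imine to an alkene. Two bonds have to be made: C7-C5 and N1-C6. What has to be broken? Nothing is cut outright: C7-N9 drops to a single bond, and C5-C6 drops to a single bond.

What do you have on the left? One molecule is `[CH2:7]=[N+:9](C)[N-:1]C(C)=O`. Its N9 carries the formal positive charge and a methyl group, and it is doubly bonded to C7, a methylene carbon. N9 is also singly bonded to N1, which carries the formal negative charge and an acetyl group. The other molecule is `[CH2:6]=[CH:5]OC`, with a double bond between C5 and C6. C5 bears a methoxy group and one hydrogen, and C6 is a terminal methylene carbon.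

Which end meets which? The methylene carbon C7 meets the methoxy-bearing carbon C5, and the negatively charged nitrogen N1 meets the terminal carbon C6. And what do you get on the right? The product is `CO[C@@H:5]1[CH2:7][N:9](C)[N:1](C(C)=O)[CH2:6]1`, a neutral ring of five atoms, with C5, C7, N9, N1 and C6 in that order around it. The methoxy group now stands on C5, a stereocentre as drawn, the methyl group on N9 and the acetyl group on N1, and both formal charges are gone. The transition state of this step has the exo shape.

On geometries from B3LYP-D3(BJ)/def2-SVP throughout: electronic energies in the gas phase, with barriers from the separated molecules. Between B3LYP/def2-SVP and B3LYP-D3(BJ)/def2-SVP this step's barrier moves by -8.3 kcal/mol: from 20.9 kcal/mol to 12.6 kcal/mol. Its class, 95 steps computed alike, has a median of -9.6 kcal/mol for that change, with eight of ten from -10.3 kcal/mol to -8.2 kcal/mol: this step lies inside that span. In eight of ten or more of these steps the class's median, added to the barrier at B3LYP/def2-SVP, gave the barrier at B3LYP-D3(BJ)/def2-SVP to within 1.4 kcal/mol: on a next step of the class computed alike allow for that much. For this step the sum is 11.3 kcal/mol and the barrier at B3LYP-D3(BJ)/def2-SVP 12.6 kcal/mol: 1.3 kcal/mol apart, within the allowance; with nothing added the two barriers lie 8.3 kcal/mol apart; this step is itself among the 95 steps counted.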